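At the reactant end of the path every bond is still as drawn on the left of the arrow: `C[S:6](C)=O.Clc1ccc([C:7](=[O:8])[O:1][OH:5])cc1>>C[S:6](C)(=O)=[O:5].Clc1ccc([C:7]([OH:8])=[O:1])cc1`. The step drawn here, read from left to right, is an oxidation of a sulfoxide to a sulfone by a peracid.

One molecule on the left is the sulfoxide `C[S:6](C)=O`. Its sulfur, S6, carries two methyl groups and one oxygen, and the sulfur-oxygen link is drawn as a double bond. The other molecule is the peracid `[O:8]=[C:7]([O:1][OH:5])c1ccc(Cl)cc1`. Its benzene ring carries a chlorine atom and, para to that chlorine, the carbon C7. This carbon bears a doubly bonded oxygen, O8, and a singly bonded oxygen, O1. O1 is joined in turn to a second oxygen, O5, and O5 holds the hydrogen H5. The reacting chain thus runs from C7 through O1 and O5 to H5, with O8 as a branch on C7.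

On the right of the arrow stand the sulfone `C[S:6](C)(=O)=[O:5]` and the carboxylic acid `[O:1]=[C:7]([OH:8])c1ccc(Cl)cc1`. Going through the two sides atom by atom, O5 has moved over to the sulfur. The new bond S6-O5 forms, and S6 then carries two oxygens and its two methyl groups. The O5-O1 bond breaks. The O5-H5 bond breaks as well, and H5 ends up on O8, where the new bond H5-O8 forms. Two bonds form and two break in the same step.

Inside the acid group the two oxygens trade roles. O1-C7 rises to a double bond, and C7-O8 drops to a single bond. O1, which held two single bonds on the left, is the carbonyl oxygen on the right. O8, the carbonyl oxygen of the peracid, is the hydroxyl oxygen of the acid.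

The groups around these atoms stay as drawn on both sides: the two methyl groups on S6, and the chlorinated ring on C7. Seen from the sulfur, the step takes up one oxygen atom. Seen from the acid group, it gives away that oxygen and moves one hydrogen from O5 to O8.

At B3LYP-D3(BJ)/def2-SVP in the gas phase: electronic energies, counted from the complex of the two partners; a bond's progress is the share made of its change in Wiberg bond order between the path's two ends. The step has a barrier of 12.4 kcal/mol and a reaction energy of -67.8 kcal/mol. The saddle point has S6-O5 at 2.11 Å (bond order 0.34), H5-O8 at 1.66 Å (bond order 0.14), O5-H5 at 1.01 Å (bond order 0.72) and O5-O1 at 1.79 Å (bond order 0.52). There the four forming and breaking bonds have come 24% of their way on the mean; in its class, 47 steps computed alike, the median is 24% and eight of ten lie between 21% and 26%: this step lies inside that span. These steps split at their median reaction energy, -64.1 kcal/mol: the more downhill half has its saddle points at a median of 23%, the other half at 25%: 2 points apart, the more downhill half the less far along, but step by step the tie is weak (a correlation of +0.46 between reaction energy and progress; under +0.50): in this class the two halves do not part clearly; this step is of the more downhill half. Its class beside two others computed alike, in the order of their median reaction energies; each gives that median and the median of how far the bonds have come at the saddle points: this step's own class, 47 steps: -64.1 kcal/mol, 24%; 680 steps of the kind a 1,3-dipolar cycloaddition of a diazo compound to an alkene: -23.1 kcal/mol, 34%; 189 steps of the kind a loss of dihydrogen from a five-membered ring (a 1,4-elimination across the ring): +10.5 kcal/mol, 47%. Within 3 points of the median of this step's class: there lie eight of ten or more of its steps, and so much a next step of the class has to allow for. A basis as small as def2-SVP describes oxidised sulfur poorly. With the geometries unchanged, a better level, ωB97M-V/def2-TZVP, gives this step a reaction energy of -82.1 kcal/mol. At ωB97M-V/def2-TZVP the median reaction energy for this step's class would be about -78 kcal/mol in place of -64.1 kcal/mol. At ωB97M-V/def2-TZVP the median reaction energy for the 1,3-dipolar cycloaddition of a diazo compound to an alkene would be about -31 kcal/mol in place of -23.1 kcal/mol.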